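`Clc1ccc([C:7]#[N+:8][S-:1])cc1.C[C:3]#[CH:5]>>C[c:3]1[c:7](-c2ccc(Cl)cc2)[n:8][s:1][cH:5]1`

`Clc1ccc([C:7]#[N+:8][S-:1])cc1.c1coc([C:3]#[CH:5])n1>>Clc1ccc(-[c:7]2[n:8][s:1][cH:5][c:3]2-c2ncco2)cc1`

As drawn, from left to right, either reaction is a 1,3-dipolar cycloaddition of a nitrile sulfide to an alkyne.

Same in both reactions: the nitrile sulfide. C7 is triple-bonded to N8, N8 is bonded to S1, with a formal plus on N8 and a formal minus on S1, and C7 carries a benzene ring with a chlorine para to it. The other partner is a terminal alkyne in both, with C3 triple-bonded to C5 and a hydrogen on C5.

Bonds, the same for both members: two bonds form, C7-C3 and S1-C5, and nothing drawn breaks. Note the pairing: the carbon end of the nitrile sulfide bonds to C3, the substituted alkyne carbon, and the sulfur end bonds to C5, the carbon with the hydrogen.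

The one change: the methyl member has a methyl group on C3, and the oxazol-2-yl member has an oxazole ring there, joined through the ring carbon between its oxygen and its nitrogen. Either way the group sits directly on a reacting atom, one that takes on a new bond, C7-C3.

Products: each is a five-membered isothiazole ring. In it, S1 is bonded to N8 and C5, the chlorophenyl ring stays on C7, the hydrogen stays on C5, and C3 holds the methyl group in the methyl member and the oxazole ring in the oxazol-2-yl member.

At 1.0 kcal/mol or less a gap counts as too close to call; electronic energy and the gas phase hold for every barrier here; either member's barrier starts from the separated molecules; one set of geometries, from B3LYP-D3(BJ)/def2-SVP, serves both levels.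

The barriers at B3LYP-D3(BJ)/def2-SVP are 9.9 kcal/mol for the methyl member and 4.0 kcal/mol for the oxazol-2-yl member, a gap of 5.9 kcal/mol with the oxazol-2-yl member as the lower.

For the methyl member the barrier at ωB97M-V/def2-TZVP is 13.3 kcal/mol, for the oxazol-2-yl member it is 6.7 kcal/mol: the two lie 6.6 kcal/mol apart, and the oxazol-2-yl member has the lower barrier.

Going from B3LYP-D3(BJ)/def2-SVP to ωB97M-V/def2-TZVP, the barrier of the methyl member moves by +3.4 kcal/mol, that of the oxazol-2-yl member by +2.7 kcal/mol; the oxazol-2-yl member's barrier less the methyl member's makes a gap of -5.9 kcal/mol before the change and of -6.6 kcal/mol after, a move of 0.7 kcal/mol.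

For the 312 pairs counted in this class, which 247 reactions make up, the same change of level moves a barrier by 3.8 kcal/mol in the median and a pair's gap by 0.3 kcal/mol, sizes without sign; eight of ten gaps move by 0.7 kcal/mol or less; counted over the 99 pairs whose gap is called at B3LYP-D3(BJ)/def2-SVP: the same order at ωB97M-V/def2-TZVP in 84, the other order in none, too close to call in 15; this pair is one of those counted.

Should a further pair of this class come up, take the gap at B3LYP-D3(BJ)/def2-SVP as the estimate of the gap at ωB97M-V/def2-TZVP, usually to within 0.7 kcal/mol; a barrier by itself moves by 3.8 kcal/mol in the median, at least twice as far as a gap (0.3 kcal/mol); these numbers leave aside how near either level comes to the truth.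

This pair's gap moves by 0.7 kcal/mol, within the 0.7 kcal/mol that eight of ten keep; the oxazol-2-yl member has the lower barrier at B3LYP-D3(BJ)/def2-SVP and at ωB97M-V/def2-TZVP alike: the order holds.

How often such an estimate holds was counted on some computed cases of the class; for further cases it may hold less often.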